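`O=[N+]([O-])c1ccc([C:3]#[N+:1][CH2-:4])cc1.N#C/[CH:6]=[CH:7]\C#N`

Let us start with the bonds. C3-C6 and C4-C7 have to be made, C6-C7 drops to a single bond, C3-N1 drops from a triple to a double bond, and the drawing marks no bond as broken. We put the whole reaction on the board, with its labels, and check each of these against it: `O=[N+]([O-])c1ccc([C:3]#[N+:1][CH2-:4])cc1.N#C/[CH:6]=[CH:7]\C#N>>N#C[C@H:6]1[C:3](c2ccc([N+](=O)[O-])cc2)=[N:1][CH2:4][C@H:7]1C#N`

As drawn, from left to right, this step is a 1,3-dipolar cycloaddition of a nitrile ylide to an alkene.

Let us take our time over the structures and read them from left to right. On the left stands `O=[N+]([O-])c1ccc([C:3]#[N+:1][CH2-:4])cc1`. Its benzene ring carries a nitro group para to C3. C3 is triple-bonded to N1, which bears the formal positive charge, and N1 is joined to the methylene end C4, which bears the formal negative charge. On the right stands `N#C/[CH:6]=[CH:7]\C#N`. There C6 and C7 share the double bond, and each of them carries one cyano group and one hydrogen.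

Now we follow the labels across the arrow. C3 is joined to C6 on the right-hand side, and C4 is joined to C7, so the chain of C3, N1 and C4 and the pair C6 and C7 close a ring between them. The nitrophenyl ring stays on C3, and the cyano groups stay on C6 and C7. The product as drawn is `N#C[C@@H]1CN=C(c2ccc([N+](=O)[O-])cc2)[C@@H]1C#N`, and it holds a five-membered ring with one nitrogen in it.

That is what the drawings tell us, and from here on we need the calculation. One convention goes on the board: unless the sentence names something else, read every energy as electronic energy at B3LYP-D3(BJ)/def2-SVP in the gas phase and every barrier as measured from the complex of the two partners. And one more for the bonds: by bond order is meant the Wiberg bond order in the IAO basis.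

We keep our eyes on two pairs of atoms, C3 with C6 and C4 with C7: 26% into the stretch of the path in which the bonds change, the electronic energy at B3LYP-D3(BJ)/def2-SVP in the gas phase stands at 2.5 kcal/mol above the complex of the two partners; C3-C6 is 2.43 Å long (bond order 0.20), C4-C7 is 2.55 Å long (0.19).

Where does the transition state lie? The transition state comes at 31% of the stretch of the path in which the bonds change.

How high does it stand? In the calculation the climb comes out as a 2.6 kcal/mol barrier in electronic energy above the complex of the two partners at B3LYP-D3(BJ)/def2-SVP in the gas phase. Next to it stands a 2.5 kcal/mol barrier in electronic energy above the complex of the two partners at ωB97M-V/def2-TZVP//B3LYP-D3(BJ)/def2-SVP in the gas phase.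

How far along their way are the two forming bonds there? Early or late is judged here by the bond orders: on average the two forming bonds have come 21% of their way at the transition state (early under 40%, late over 60%), which makes it early; the place on the way, in per cent of the stretch, is a second measure.

The path has a single stage.

We return to the same two pairs, C3 with C6 and C4 with C7, on the other side of the transition state: 97% into the stretch of the path in which the bonds change, the electronic energy at B3LYP-D3(BJ)/def2-SVP in the gas phase stands at 41.8 kcal/mol below the complex of the two partners; C3-C6 is 1.73 Å long (bond order 0.86), C4-C7 is 1.64 Å long (0.91).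

The point at 97% of that stretch is not the path's end: its energy stands 15.5 kcal/mol above the minimum at the product end of the path. The calculation finds a reaction energy of -57.3 kcal/mol in electronic energy between the minima at the two ends of the path at B3LYP-D3(BJ)/def2-SVP in the gas phase. B3LYP-D3(BJ)/def2-SVP puts this step's reaction energy too high: on the same geometries ωB97M-V/def2-TZVP gives -69.2 kcal/mol.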